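`COC(=O)[C:10]1=[C:5](C(C)C)[N:6](C)[C:2](=[O:9])[C:7]1=[O:8]`

Let us begin with what stands around the reacting atoms in the drawing. C2 carries O9 and sits between N6 and C7. C7 carries O8 and is joined to C10, which bears the ester group. N6 bears a methyl group, and C5, joined to N6 and double-bonded to C10, bears an isopropyl group. The ring has five atoms. Here is the step we want to follow, as drawn: `COC(=O)[C:10]1=[C:5](C(C)C)[N:6](C)[C:2](=[O:9])[C:7]1=[O:8]>>COC(=O)[C:10](/[C:5](C(C)C)=[N:6]/C)=[C:7]=[O:8].[C-:2]#[O+:9]`. As drawn, from left to right, this step is a loss of carbon monoxide from a pyrrole-2,3-dione to an imidoylketene.

On the right of the arrow, C2 has gone off with O9 as carbon monoxide. N6-C2 and C2-C7 are the two bonds that break. N6 ends up doubly bonded to C5, and C7 ends up as a ketene carbon bearing O8 and doubly bonded to C10, while C5-C10 drops to a single bond and C2-O9 rises to a triple bond.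

What would we say from the structures alone? One would expect C2-C7 to be the weak link, a bond between two adjacent carbonyl carbons. N6-C2 should be the tougher one, an amide bond strengthened by the lone pair on N6. The forecaster reasoned that this lone pair would need the new double bond to C5 as its destination before N6-C2 could let go. It concluded that C2-C7 would stretch first and that N6-C2 would break only afterward. That sequence should make a path in two recognizable stages. The forecaster judged the loss of carbon monoxide from this ring to be electronically uphill, and it inferred a late transition state that would look like the open ketene. The forecaster guessed its barrier from the heating that this ring would require.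

Let us walk the path from the reactant end. What follows is electronic energy at B3LYP-D3(BJ)/def2-SVP in the gas phase wherever nothing else is named, with each barrier counted from the minimum at the reactant end of the path. Bond orders are Wiberg bond orders in the IAO basis. Our eyes go to C2 and its two bonds: 1% into the stretch of the path in which the bonds change, the electronic energy at B3LYP-D3(BJ)/def2-SVP in the gas phase stands at 13.1 kcal/mol above the minimum at the reactant end of the path; N6-C2 is 1.43 Å long (bond order 1.05), C2-C7 is 1.70 Å long (0.79).

Where does the transition state lie? The transition state comes at 58% of the stretch of the path in which the bonds change. The blind forecast that the transition state would be late holds: judged by how far the bond changes have come at the transition state, 74% on average (under 40% early, over 60% late), the transition state is late; the per cent of the stretch says where it lies on the way, which is another measure.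

How high is that saddle? We get a 46.4 kcal/mol barrier in electronic energy above the minimum at the reactant end of the path at ωB97M-V/def2-TZVP//B3LYP-D3(BJ)/def2-SVP in the gas phase. Beside it stands a 49.2 kcal/mol barrier in electronic energy above the minimum at the reactant end of the path at B3LYP-D3(BJ)/def2-SVP in the gas phase. The blind forecast of 38.0 kcal/mol for the barrier in electronic energy above the minimum at the reactant end of the path at B3LYP-D3(BJ)/def2-SVP in the gas phase was 11.2 kcal/mol too low.

Do N6-C2 and C2-C7 change together or one after the other? N6-C2 reaches half of its change at 38% of the stretch of the path in which the bonds change, and C2-C7 reaches half of its change at 41% of that stretch. The blind forecast that C2-C7 would change before N6-C2 along the path stays open: the calculation does not settle it. Now the shape of the path: the forecast that the path would run in two stages does not hold: along the path the bonds change in one stage.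

Then we look again at N6-C2 and C2-C7: 100% into the stretch of the path in which the bonds change, the electronic energy at B3LYP-D3(BJ)/def2-SVP in the gas phase stands at 44.9 kcal/mol above the minimum at the reactant end of the path; N6-C2 is 2.49 Å long (bond order 0.11), C2-C7 is 2.77 Å long (0.03).

At 100% of that stretch the path is not yet at its end: the energy there lies 6.7 kcal/mol above the minimum at the product end of the path. The calculation gives a reaction energy in electronic energy between the minima at the two ends of the path at B3LYP-D3(BJ)/def2-SVP in the gas phase that comes to 38.2 kcal/mol. On the same geometries the more reliable ωB97M-V/def2-TZVP gives this step a reaction energy of +29.6 kcal/mol.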